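The reactant is an allyl vinyl ether: a crotyl group hangs through its methylene carbon on an oxygen, and that oxygen carries a vinyl group ending in a cyclopropyl ring. The product is an aldehyde with a terminal vinyl group and two neighbouring stereocentres.

`C/[CH:5]=[CH:1]/[CH2:8][O:7]/[CH:4]=[CH:6]\C1CC1>>C[C@H:5]([CH:1]=[CH2:8])[C@H:6](C1CC1)[CH:4]=[O:7]`

One bond forms, C6-C5, and one bond breaks, O7-C8. The reacting atoms close a ring of six atoms at the transition state, in a boat shape.

Reactant end of the path, transition state, product end: in that order, the Wiberg orders (IAO basis, at B3LYP-D3(BJ)/def2-SVP) of the bonds that change: C6-C5 0.00, 0.24, 0.94; O7-C8 0.92, 0.31, 0.00; C4-O7 1.04, 1.45, 1.93; C8-C1 1.03, 1.46, 1.97; C6-C4 1.84, 1.45, 0.98; C1-C5 1.91, 1.49, 1.01.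

O7-C8 joins the ether oxygen to the allylic methylene carbon, while C6-C5 links the cyclopropyl-bearing vinyl carbon to the methyl-bearing alkene carbon; among the bonds that form or break the one furthest along at the transition state is O7-C8, which breaks, at 66% of its change in bond order; the one least far along is C6-C5, which forms, at 26%.

The synchronicity at the transition state is 0.56: it is counted only over the bonds that form or break (C6-C5 and O7-C8), not over those that only change their order, and 1 would mean that all of them have gone through the same share of their change in bond order.

In e, and once more in the order reactant end of the path, transition state, product end, the labelled atoms bear these IAO charges, at B3LYP-D3(BJ)/def2-SVP: C6 -0.20, -0.17, -0.14; C4 0.05, 0.15, 0.26; O7 -0.36, -0.45, -0.37; C8 -0.03, -0.15, -0.29; C1 -0.16, -0.17, -0.12; C5 -0.11, -0.06, -0.08.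

C8 is the methylene carbon next to the ether oxygen in the reactant and the terminal alkene carbon of the product, and in the calculation the largest shift toward negative charge among the labelled atoms on the way to the transition state is C8's: 0.12 e.

Of the whole shift in charge on the labelled atoms about half lies before the transition state.

Reactant end of the path, transition state, product end: in that order, the sum of the Wiberg orders of the changing bonds that end at one atom: C8 (O7-C8 and C8-C1): 1.95, 1.77, 1.97, the transition state's the lowest of the three.

For this rearrangement of the ether into the aldehyde through the boat-shaped ring, the calculation gives a barrier of 36.0 kcal/mol in electronic energy above the reactant at its lowest located minimum at ωB97M-V/def2-TZVP//B3LYP-D3(BJ)/def2-SVP in the gas phase.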